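Notes to self on this step, starting from the drawing: `CC(C)[C:6]#[N+:7][O-:3].c1ccc([C:9]#[CH:2])nc1>>CC(C)[c:6]1[n:7][o:3][c:9](-c2ccccn2)[cH:2]1`. On the left, C6 carries an isopropyl group and is triply bonded to N7; N7 has the formal positive charge, and O3, bonded to N7, has the formal negative one. In the second molecule, C9 and C2 are the two alkyne carbons: C9 carries a pyridine ring, attached through the ring carbon next to the ring nitrogen, and C2 carries one hydrogen.

The step drawn here, read from left to right, is a 1,3-dipolar cycloaddition of a nitrile oxide to an alkyne.

Two bonds form, C6-C2 and O3-C9. The product has a ring of five atoms made of C6, N7, O3, C9 and C2, with the isopropyl group still on C6 and the pyridine ring still on C9. At the saddle point, the reacting atoms form a ring of five atoms. The saddle point and the minima on both sides were optimised at B3LYP-D3(BJ)/def2-SVP. The energies at M06-2X/6-31G(d) and M06-2X/def2-TZVP are single points on those same geometries.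

For this one saddle point, how far does the barrier differ from level to level, and in which direction? How high is it at each level? And what is the reaction energy at each?

Unless something else is named, barriers are counted from the separated molecules and given in electronic energy, in the gas phase, at B3LYP-D3(BJ)/def2-SVP. Start with the shifts. For the first of the two single-point levels, in electronic energy in the gas phase, the change from B3LYP-D3(BJ)/def2-SVP to M06-2X/6-31G(d)//B3LYP-D3(BJ)/def2-SVP raises the barrier, counted from the separated molecules, by 4.0 kcal/mol. For the second single-point level, in electronic energy in the gas phase, the change from B3LYP-D3(BJ)/def2-SVP to M06-2X/def2-TZVP//B3LYP-D3(BJ)/def2-SVP raises the barrier, counted from the separated molecules, by 7.4 kcal/mol.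

Now the barriers themselves. On the geometries optimised at B3LYP-D3(BJ)/def2-SVP, the saddle point's and those of the minima on both sides, the barrier in electronic energy above the separated molecules in the gas phase comes to 9.0 kcal/mol at B3LYP-D3(BJ)/def2-SVP, 13.0 kcal/mol at M06-2X/6-31G(d) and 16.4 kcal/mol at M06-2X/def2-TZVP.

Next, the product side of the step as drawn, where the ring is closed. At the geometry's own level, the calculation gives a -86.1 kcal/mol reaction energy at B3LYP-D3(BJ)/def2-SVP in the gas phase, in electronic energy, between the separate, relaxed molecules of the two sides. For the same two sides, the first single-point level has a -92.2 kcal/mol reaction energy at M06-2X/6-31G(d)//B3LYP-D3(BJ)/def2-SVP in the gas phase, in electronic energy, between the separate, relaxed molecules of the two sides. The entry to note down for the second single-point level is a -83.4 kcal/mol reaction energy at M06-2X/def2-TZVP//B3LYP-D3(BJ)/def2-SVP in the gas phase, in electronic energy, between the separate, relaxed molecules of the two sides.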